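`C[C@:5]12[CH:9]=[CH:4][C@H:10]([C:6](=O)[O:7]1)[CH:8]=[C:11]2CO>>C[c:5]1[cH:9][cH:4][cH:10][cH:8][c:11]1CO.O=[C:6]=[O:7]`

`O=[C:6]1[C@H:10]2[CH:4]=[CH:9][C@@:5](C(F)(F)F)([O:7]1)[C:11](CO)=[CH:8]2>>O=[C:6]=[O:7].OC[c:11]1[c:5](C(F)(F)F)[cH:9][cH:4][cH:10][cH:8]1`

The pair shown is made of two reactions of a single class: from left to right as drawn, a retro-Diels-Alder loss of carbon dioxide from the bicyclic adduct of a 2-pyrone and an alkyne each time.

In the methyl member and the trifluoromethyl member alike, the left-hand side is a single bicyclic adduct and the right-hand side is two molecules, carbon dioxide and a substituted benzene. The adduct has two bridgehead atoms, C5 and C10, and three two-atom bridges run between them: C4-C9, C8-C11 and the lactone bridge O7-C6, whose C6 also carries a carbonyl oxygen. Two bonds break in each reaction, C10-C6 and C5-O7; these are the links that tie the lactone bridge to the bridgeheads. No pair of atoms that is unbonded on the left-hand side is bonded on the right-hand side. O7-C6 rises to a double bond, and C6 with its two oxygens is the carbon dioxide of the right-hand side. C5, C9, C4, C10, C8 and C11 make up a six-membered ring on each side. On the left-hand side this ring holds the drawn double bonds C4-C9 and C8-C11; on the right-hand side it is a benzene ring, and C10-C4, C10-C8, C9-C5 and C5-C11 gain double-bond character. The one group that is changed stands on C5: a methyl group in the methyl member, a trifluoromethyl group in the trifluoromethyl member. On the left-hand side it sits on the bridgehead that holds O7, an atom whose bonds change. On the right-hand side it sits on the same atom, a ring carbon opposite C10.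

Reaction energies are ranked with their signs, the more negative being the lower, and not ranked at 1.0 kcal/mol or less apart; for both members the reaction energy is taken between the separate, relaxed molecules of the two sides, right-hand side less left-hand side; the four numbers rest on the structures optimised in the gas phase; only the medium changes; the reaction energies stay electronic and at B3LYP-D3(BJ)/def2-SVP.

In the gas phase the methyl member shows a reaction energy of -45.0 kcal/mol, the trifluoromethyl member one of -49.6 kcal/mol; the difference comes to 4.6 kcal/mol, and the lower value belongs to the trifluoromethyl member.

The reaction energies in a conductor-like polarizable continuum model of toluene are -43.3 kcal/mol (the methyl member) and -48.3 kcal/mol (the trifluoromethyl member): the trifluoromethyl member is lower in reaction energy by 5.0 kcal/mol.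

The trifluoromethyl member's reaction energy less the methyl member's equals the energy of an exchange on paper, in which the trifluoromethyl member's reaction runs forwards and the methyl member's backwards.

Putting the conductor-like model of toluene in place of the gas phase shifts the methyl member's reaction energy by +1.7 kcal/mol and the trifluoromethyl member's by +1.3 kcal/mol; with its sign, the difference is -4.6 kcal/mol before and -5.0 kcal/mol after the change, 0.4 kcal/mol apart.

In this class, where 326 pairs of 245 reactions are counted, a reaction energy shifts by 1.6 kcal/mol in the median, a difference by 0.1 kcal/mol (sizes only); eight in ten differences change by 0.3 kcal/mol at most; of 247 pairs with a lower member in the gas phase, that member is still the lower in the conductor-like model of toluene in 239, the other one in none, and the call is too close in 8; this pair is part of that count.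

On a further pair from this class, carry the difference in the gas phase over unchanged; eight times out of ten the difference in the conductor-like model of toluene lies within 0.3 kcal/mol of that; the lower member stays the lower in 239 of 247 pairs that can be ranked; single reaction energies are shifted at least twice as much, 1.6 kcal/mol against 0.1 kcal/mol in the median; the accuracy of the continuum model is not what these counts test.

For this pair the rule is off by 0.4 kcal/mol, a miss outside the 0.3 kcal/mol that covers eight pairs in ten; in the gas phase as in the conductor-like model of toluene, the lower reaction energy belongs to the trifluoromethyl member.

How often such an estimate holds was counted on some computed cases of the class; for further cases it may hold less often.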